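`CC[C@]1(C)C[C@H:5]2[CH:6]=[CH:2][C@@H:3]1[N:1]=[N:7]2`

A: An ethyl and a methyl group share one quaternary carbon, bonded directly to C3 and through a methylene to C5: `CC[C@]1(C)C[C@H:5]2[CH:6]=[CH:2][C@@H:3]1[N:1]=[N:7]2>>CC[C@]1(C)C[CH:5]=[CH:6][CH:2]=[CH:3]1.[N:7]#[N:1]`.

B: And the reacting atoms themselves?

A: C5 carries N7, C3 carries N1, and a drawn double bond joins C6 to C2. C5-N7 and N1-C3 break. The drawn product has double bonds at C5-C6 and C3-C2, a single bond at C2-C6 and a triple bond at N7-N1. The step drawn here, read from left to right, is a retro-Diels-Alder loss of dinitrogen from the bicyclic adduct of an azine and an alkene.

B: What would one expect from those structures alone?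

A: The forecaster reasoned that the two carbon-nitrogen bonds would break together, with six electrons cycling around. It reasoned that the cage would already hold the reacting atoms in place, so little reorganization should be needed. The barrier should therefore be low. The forecaster judged that the alkyl groups would matter only slightly. It expected a strong driving force from forming the triple bond of dinitrogen and from opening the bicyclic framework.

B: Then how high is the saddle point?

A: What follows is electronic energy at ωB97M-V/def2-TZVP on geometries from B3LYP-D3(BJ)/def2-SVP in the gas phase wherever nothing else is named, with each barrier counted from the reactant at its lowest located minimum. The calculation finds a 10.3 kcal/mol barrier in electronic energy above the reactant at its lowest located minimum at ωB97M-V/def2-TZVP//B3LYP-D3(BJ)/def2-SVP in the gas phase. The blind forecast of 19.0 kcal/mol for the barrier in electronic energy above the reactant at its lowest located minimum at ωB97M-V/def2-TZVP//B3LYP-D3(BJ)/def2-SVP in the gas phase came out 8.7 kcal/mol too high.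

B: Take the kinds of energy in turn, beginning with zero-point energy.

A: That correction gives an 8.5 kcal/mol barrier in electronic energy with zero-point energy above the reactant at its lowest located minimum at ωB97M-V/def2-TZVP//B3LYP-D3(BJ)/def2-SVP in the gas phase. Next comes an 8.7 kcal/mol barrier in enthalpy above the reactant at its lowest located minimum at ωB97M-V/def2-TZVP//B3LYP-D3(BJ)/def2-SVP in the gas phase.

B: And the free energy of activation?

A: It is the quantity that enters a rate expression, the gap between the saddle point and the reactant once thermal motion is counted in. Here the saddle point stands at an 8.5 kcal/mol barrier in free energy (harmonic, 1 atm) above the reactant at its lowest located minimum at ωB97M-V/def2-TZVP//B3LYP-D3(BJ)/def2-SVP in the gas phase. Going from electronic energy to free energy (harmonic, 1 atm) at B3LYP-D3(BJ)/def2-SVP in the gas phase lowers the barrier, counted from the reactant at its lowest located minimum, by 1.8 kcal/mol.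

B: What do the low modes and the standard state do?

A: The treatment of low modes brings an 8.3 kcal/mol barrier in free energy (low modes after Grimme, 1 atm) above the reactant at its lowest located minimum at ωB97M-V/def2-TZVP//B3LYP-D3(BJ)/def2-SVP in the gas phase. The other standard state brings an 8.5 kcal/mol barrier in free energy (harmonic, 1 M) above the reactant at its lowest located minimum at ωB97M-V/def2-TZVP//B3LYP-D3(BJ)/def2-SVP in the gas phase. Both changes combined bring an 8.3 kcal/mol barrier in free energy (low modes after Grimme, 1 M) above the reactant at its lowest located minimum at ωB97M-V/def2-TZVP//B3LYP-D3(BJ)/def2-SVP in the gas phase.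

B: Where does the step lead?

A: The path ends with a reaction energy of -39.7 kcal/mol in electronic energy between the minima at the two ends of the path at ωB97M-V/def2-TZVP//B3LYP-D3(BJ)/def2-SVP in the gas phase. The geometry level has a reaction energy of -37.3 kcal/mol in electronic energy between the minima at the two ends of the path at B3LYP-D3(BJ)/def2-SVP in the gas phase. The separated products show a reaction energy of -37.9 kcal/mol in electronic energy between the separate, relaxed molecules of the two sides at ωB97M-V/def2-TZVP//B3LYP-D3(BJ)/def2-SVP in the gas phase. The blind forecast of -58.0 kcal/mol for the reaction energy in electronic energy between the separate, relaxed molecules of the two sides at ωB97M-V/def2-TZVP//B3LYP-D3(BJ)/def2-SVP in the gas phase came out 20.1 kcal/mol too low.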